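Bonds to make in `[CH2:5]=[S+:6][O-:9].N#CC[C:8]#[CH:2]>>N#CC[C:8]1=[CH:2][O:9][S:6][CH2:5]1`: C5-C8 and O9-C2. C5-S6 drops to a single bond and C8-C2 drops to a double bond; neither is lost.

The step drawn here, read from left to right, is a 1,3-dipolar cycloaddition of a sulfine (a thiocarbonyl oxide) to an alkyne. Partner A is `[CH2:5]=[S+:6][O-:9]`, which bears C5, S6 and O9, and partner B is `[CH:2]#[C:8]CC#N`, which bears C2 and C8. C8 and C2 are the two ends of the triple bond, and C5 and O9 are the two ends of partner A. On partner B a methylene carrying the cyano group stands on C8 and C2 carries a hydrogen, while partner A has its positive formal charge on S6 and its negative one on O9. The product, `N#CCC1=COSC1`, is a neutral ring of five atoms.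

Open for now: how long are the new bonds at the saddle point, does the path pass an intermediate, which partner gives electrons, what does bending each partner cost, and how high is the barrier?

The optimised saddle point has lengths of 2.21 Å for C5-C8 and 2.15 Å for O9-C2 at the transition state. For what comes next, the bond orders are of Wiberg's kind, in the IAO basis and the charges are IAO charges, at B3LYP-D3(BJ)/def2-SVP. How far has each new bond come? The bond order of C5-C8 at the transition state, 0.35, and that of O9-C2, 0.31, are about the same, and the two forming bonds have made 31% of their change in bond order on average at the transition state. The bonds the partners bring along stand at a C5-S6 bond order of 1.39, a C8-C2 bond order of 2.49 and an S6-O9 bond order of 1.18.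

Where does this point lie between reactant and product? The transition state is early, and the path has a single stage.

Which partner gives electrons? The calculation has a net charge of -0.02 e on partner A at the transition state and a net charge of 0.02 e on partner B at the transition state.

Energies from here on: the level is ωB97M-V/def2-TZVP//B3LYP-D3(BJ)/def2-SVP in the gas phase, the energies are given in electronic energy and a barrier is counted from the complex of the two partners, unless something else is named. How high is the climb? The calculation arrives at a 27.5 kcal/mol barrier in electronic energy above the complex of the two partners at ωB97M-V/def2-TZVP//B3LYP-D3(BJ)/def2-SVP in the gas phase.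

What does bending each partner cost? The electronic distortion energy of partner B at B3LYP-D3(BJ)/def2-SVP in the gas phase, 10.4 kcal/mol, is smaller than that of partner A, 12.4 kcal/mol. The 12.4 kcal/mol of electronic energy to distort partner A, the 10.4 kcal/mol of electronic energy to distort partner B and the electronic interaction energy of -11.0 kcal/mol between them add up to the barrier of 11.8 kcal/mol in electronic energy above the separated molecules at B3LYP-D3(BJ)/def2-SVP in the gas phase.

Where does the step end? The path closes with a reaction energy of -48.8 kcal/mol in electronic energy between the minima at the two ends of the path at ωB97M-V/def2-TZVP//B3LYP-D3(BJ)/def2-SVP in the gas phase.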